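`C[CH2:4][CH:8](N)[NH:2][C:6](=O)O`

The bonds to sort out here are C4-C6, C8-C4, N2-C6 and C8-N2, all in `C[CH2:4][CH:8](N)[NH:2][C:6](=O)O>>[H]/[N:2]=[CH:8]/N.C[CH2:4][C:6](=O)O`. In this step, as in every member of its class, a carbon-carbon bond forms, a carbon-carbon bond breaks, a carbon-nitrogen bond breaks and a carbon-nitrogen single bond becomes a double bond; the members are steps that start from one molecule, all from two public data sets and recomputed here. The class takes in which changing bonds share an atom and leaves out all else in a structure; in size the members go up to 10 non-hydrogen atoms.

The reactant is a single open-chain molecule, a carbamic acid. C6 is its acid carbon, bearing a carbonyl oxygen, a hydroxyl group and N2. N2 carries one hydrogen and links C6 to C8. C8 is a methine carbon with three heavy neighbours: N2, an amino group and C4. C4 is a methylene carbon between C8 and a methyl group. In this step C4-C6 forms, C8-C4 breaks, N2-C6 breaks, and C8-N2 rises to a double bond. The two broken bonds and the new C4-C6 bond turn the chain into two parts: C8 and N2 with the amino group, and C4 and C6 with the methyl group and the acid oxygens. At the saddle point C4, C6, N2 and C8 form a ring of four atoms. Two molecules come out. In formamidine, the new double bond joins C8 and N2; C8 bears the amino group and one hydrogen, and N2 bears one hydrogen. In propanoic acid, the new bond joins C4 and C6; C4 bears the methyl group and two hydrogens, and C6 bears the carbonyl oxygen and the hydroxyl group.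

The two barriers told here count from the minimum at the reactant end of the path; in this class one molecule passes through the saddle point; all at B3LYP-D3(BJ)/def2-SVP, geometries and harmonic frequencies too, as an ideal gas at 298.15 K and 1 atm. The Gibbs free energy of activation is the electronic barrier plus the changes in zero-point energy and thermal enthalpy, plus the entropy term, which is minus the temperature times the change in entropy. In free energy the barrier of this step reads 81.4 kcal/mol, in electronic energy 84.3 kcal/mol: they differ by the correction, -2.9 kcal/mol. In the 151 steps counted for this class the median correction is -3.0 kcal/mol, four in five from -4.1 kcal/mol to -1.5 kcal/mol; this step's correction lies inside that range. An estimate for a further step of the class: its electronic barrier with 3.0 kcal/mol taken off, give or take 1.5 kcal/mol; at least four counted steps in five bear that out. Here: 81.3 kcal/mol with the median correction, 81.4 kcal/mol by the calculation: 0.1 kcal/mol apart, inside the margin.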